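Student: When you say "the barrier" of this step, which number do you actually mean?

Tutor: Look at the bonds in `C1C[C@@]2(/[CH:2]=[N:3]\c3ccc(F)cc3)O[C@H]2C[C@@H]1C(=C)C.[CH:11]1=[C:7]([N:8]2[C@H]([C:5](=O)[OH:6])CCC2)CCOC1>>[C@@H:2]([C@@]12O[C@H]2C[C@@H](CC1)C(C)=C)([C@@H:11]1COCC/[C:7]1=[N+:8]1\[C@H]([C:5]([O-:6])=O)CCC1)[NH:3]c1ccc(cc1)F`. C2-C11 forms, N3-H6 forms and H6-O6 breaks. C7-C11 becomes a single bond, N8-C7 becomes double, and C2-N3 falls to a single bond. The substrate brings C2 and N3, and the pyranone proline enamine brings C7, N8, C11, O6 and H6. H6 sits on O6 in the reactants and on N3 in the product, which is drawn with a positive formal charge on N8 and a negative one on O6. As drawn, the step is an addition of a proline enamine to an imine.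

So there are three things to ask. How high is the saddle point of this step? Does that height stay the same when the kind of energy changes? And what happens to it when the zero of the count moves?

For a reference, barriers start from the isolated molecules, in gas-phase electronic energy, unless noted. Both geometries and energies are those of OrbMol v2 (a neural network potential). On that convention the step has a 5.1 kcal/mol barrier above the separated molecules, in electronic energy. A single initial conformer lies behind the barrier.

Now turn to the kind of energy: the barrier counted from the isolated molecules climbs by 16.4 kcal/mol when free energy (Grimme's treatment of low modes, 1 atm and 298 K) is used instead of electronic energy. The step then shows a 21.5 kcal/mol barrier above the isolated molecules, in free energy. The treatment of low modes named there gives each vibration an entropy between that of a harmonic oscillator and that of a free rotor, with softer vibrations placed nearer the rotor, while zero-point energy and enthalpy remain harmonic.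

Next, from where do we count? The two partners can also be taken together in one minimum, and that gives a second zero. The electronic barrier is 17.3 kcal/mol higher from the two partners' complex than from the separated molecules. Counted that way, this step has a 22.4 kcal/mol barrier above the complex of both partners, in electronic energy. Its counterpart is a 22.4 kcal/mol barrier above the partners' complex, in free energy.

Finally, the product. This step shows a -0.3 kcal/mol reaction energy from start to end of the path (a count that starts at the reactant complex), in electronic energy. The potential was built to copy ωB97M-V in def2-TZVPD. A shift fitted to DFT on related steps lowered the energy of the saddle point by three tenths of a kcal/mol.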